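`[CH:9]#[N+:7][O-:4].C/[N:8]=[CH:2]/CC(F)(F)F>>C[N:8]1[CH:9]=[N:7][O:4][C@@H:2]1CC(F)(F)F`

`C=C[C:9]#[N+:7][O-:4].C/[N:8]=[CH:2]/CC(F)(F)F>>C=C[C:9]1=[N:7][O:4][C@@H:2](CC(F)(F)F)[N:8]1C`

One class holds both reactions shown: taken from left to right as drawn, either one is a 1,3-dipolar cycloaddition of a nitrile oxide to an imine.

The imine is the same in both reactions: N8, carrying a methyl group, is double-bonded to C2, which carries a trifluoroethyl group. The bonds that change are the same too, and so are their labels. On the left-hand side of the hydrogen member, this imine stands beside a nitrile oxide with a hydrogen on C9. On the left-hand side of the vinyl member, it stands beside a nitrile oxide with a vinyl group on C9. Each nitrile oxide has a triple bond C9-N7, a plus charge on N7 and a minus charge on O4. The right-hand side of each reaction is one molecule, a five-membered ring of N8, C9, N7, O4 and C2. In that ring C9 stands between N7 and N8, and C2 between O4 and N8. Two new bonds are there: C9-N8 forms and O4-C2 forms. C9-N7 goes from a triple to a double bond, N8-C2 drops to a single bond, and the two formal charges are gone. The one group changed is the one on C9: hydrogen in the hydrogen member, vinyl in the vinyl member. On both sides of each reaction that group sits directly on C9, an atom whose bonds change.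

Lower means more negative or less positive, and a lower member is named only where the two differ by more than 1.0 kcal/mol; structures are not part of the comparison: reactants and products are the gas-phase ones in both media; both reaction energies are defined alike: the difference between the separate, relaxed molecules of the two sides, with the left-hand side subtracted; the level B3LYP-D3(BJ)/def2-SVP and electronic energy are common to the four reaction energies.

In the gas phase, -40.8 kcal/mol is computed as the reaction energy of the hydrogen member, -40.0 kcal/mol as that of the vinyl member; neither is named as the lower, since 0.8 kcal/mol is too close to call.

Taken in a conductor-like polarizable continuum model of acetonitrile, the reaction energy is -40.5 kcal/mol in the hydrogen member's case and -39.3 kcal/mol in the vinyl member's; the hydrogen member's reaction energy is the lower of the two, by 1.2 kcal/mol.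

The vinyl member's reaction energy less the hydrogen member's equals the energy of an exchange on paper, in which the vinyl member's reaction runs forwards and the hydrogen member's backwards.

The hydrogen member's reaction energy shifts by +0.3 kcal/mol between the gas phase and the conductor-like model of acetonitrile; the vinyl member's shifts by +0.7 kcal/mol; the difference reads +0.8 kcal/mol in the gas phase and +1.2 kcal/mol in the conductor-like model of acetonitrile and so changes by 0.4 kcal/mol.

For this class the count runs over 79 pairs, which draw on 66 reactions: this change of medium shifts a reaction energy by 0.7 kcal/mol and the difference within a pair by 0.8 kcal/mol, median sizes; in eight pairs out of ten the difference changes by at most 1.4 kcal/mol; a lower member is named in the gas phase in 66 pairs; in the conductor-like model of acetonitrile that member stays lower in 65, gives way in none, and the call is too close in 1; the pairs counted for the class include this pair.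

Given a further pair from this class, take the difference as it stands in the gas phase and use that value in the conductor-like model of acetonitrile: eight pairs out of ten stay within 1.4 kcal/mol; the ranking is kept in 65 of 66 ranked pairs; for a single reaction energy the median shift, 0.7 kcal/mol, is not above the 0.8 kcal/mol by which a difference changes; the counts compare one setting with the other and give no verdict on the continuum model.

The rule, applied to this pair, misses by 0.4 kcal/mol, within the 1.4 kcal/mol allowed; the call is too close in the gas phase; in the conductor-like model of acetonitrile the lower reaction energy belongs to the hydrogen member.

How often such an estimate holds was counted on some computed cases of the class; for further cases it may hold less often.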